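Look first at what sits around the reacting atoms. In `FC(F)c1cccc[n:8]1` the ring nitrogen N8 has a difluoromethyl group on the neighbouring ring carbon. In `[O:1]=[C:2]([O:3][OH:5])c1ccc(Cl)cc1` the peroxide oxygen O5 carries the hydrogen H5, and its partner O3 is bonded to the carbonyl carbon C2, which also bears O1 and a benzene ring with a chlorine atom in the para position. Here is the whole step as drawn: `FC(F)c1cccc[n:8]1.Clc1ccc([C:2](=[O:1])[O:3][OH:5])cc1>>FC(F)c1cccc[n+:8]1[O-:5].Clc1ccc([C:2]([OH:1])=[O:3])cc1`. As drawn, from left to right, this step is an oxidation of a pyridine at nitrogen to its N-oxide by a peracid.

Which bonds change? N8-O5 forms, H5-O1 forms, O5-H5 breaks and O5-O3 breaks. In the acid on the right, O3-C2 rises to a double bond and C2-O1 drops to a single bond.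

What would you expect from these structures alone? The forecaster pictured one concerted, cyclic transfer with no charged intermediate. It thought the chlorine would lower the barrier a little. It reasoned that the difluoromethyl group would make the lone pair of N8 less nucleophilic and raise the barrier. The forecaster reasoned that a weak peroxide bond would be traded for the nitrogen-oxygen bond of the product. It expected that exchange to run clearly downhill.

Now, how high is the barrier? Barriers are counted from the separated molecules; unless something else is named they are given in electronic energy, in the gas phase, at ωB97M-V/def2-TZVP//B3LYP-D3(BJ)/def2-SVP. The calculation gives a barrier of 22.4 kcal/mol in electronic energy above the separated molecules at ωB97M-V/def2-TZVP//B3LYP-D3(BJ)/def2-SVP in the gas phase. The blind forecast of 20.0 kcal/mol for the barrier in electronic energy above the separated molecules at ωB97M-V/def2-TZVP//B3LYP-D3(BJ)/def2-SVP in the gas phase lies 2.4 kcal/mol under the calculated value.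

That is the bare electronic energy, and you can go on from there. With zero-point energy, the saddle point shows a barrier of 22.1 kcal/mol in electronic energy with zero-point energy above the separated molecules at ωB97M-V/def2-TZVP//B3LYP-D3(BJ)/def2-SVP in the gas phase. What is the enthalpy of activation? It is the heat content of the saddle point minus that of the separated molecules, with zero-point and thermal energy included. Here you find a barrier of 22.3 kcal/mol in enthalpy above the separated molecules at ωB97M-V/def2-TZVP//B3LYP-D3(BJ)/def2-SVP in the gas phase.

What happens in free energy? Going from electronic energy to free energy (harmonic, 1 atm) at B3LYP-D3(BJ)/def2-SVP in the gas phase raises the barrier, counted from the separated molecules, by 10.8 kcal/mol. That leaves a barrier of 33.2 kcal/mol in free energy (harmonic, 1 atm) above the separated molecules at ωB97M-V/def2-TZVP//B3LYP-D3(BJ)/def2-SVP in the gas phase. Treat the low modes separately and you read a barrier of 35.4 kcal/mol in free energy (low modes after Grimme, 1 atm) above the separated molecules at ωB97M-V/def2-TZVP//B3LYP-D3(BJ)/def2-SVP in the gas phase. Change the standard state and the harmonic treatment yields a barrier of 31.3 kcal/mol in free energy (harmonic, 1 M) above the separated molecules at ωB97M-V/def2-TZVP//B3LYP-D3(BJ)/def2-SVP in the gas phase. The same change with the low-mode treatment yields a barrier of 33.5 kcal/mol in free energy (low modes after Grimme, 1 M) above the separated molecules at ωB97M-V/def2-TZVP//B3LYP-D3(BJ)/def2-SVP in the gas phase.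

Where does the step lead? The path ends with a reaction energy in electronic energy between the minima at the two ends of the path at ωB97M-V/def2-TZVP//B3LYP-D3(BJ)/def2-SVP in the gas phase that comes to -28.2 kcal/mol. The same two minima have a reaction energy in electronic energy between the minima at the two ends of the path at B3LYP-D3(BJ)/def2-SVP in the gas phase that comes to -31.0 kcal/mol. The separated molecules have a reaction energy in electronic energy between the separate, relaxed molecules of the two sides at ωB97M-V/def2-TZVP//B3LYP-D3(BJ)/def2-SVP in the gas phase that comes to -21.2 kcal/mol. The blind forecast of -38.0 kcal/mol for the reaction energy in electronic energy between the separate, relaxed molecules of the two sides at ωB97M-V/def2-TZVP//B3LYP-D3(BJ)/def2-SVP in the gas phase lies 16.8 kcal/mol under the calculated value.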